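What sits at the atoms that react? In the amide `C[C:3](N)=[O:8]`, C3 carries a methyl group and an amino group and is double-bonded to O8, which bears nothing else. In the second molecule, `N[N:1](N)[CH3:2]`, N1 carries two amino groups and the methyl carbon C2. N1 has no hydrogen of its own, and C2 has no other heavy atom as a neighbour. Neither molecule carries a formal charge.

What is the reaction as drawn? It is `C[C:3](N)=[O:8].N[N:1](N)[CH3:2]>>C[C:3](N)([O:8][CH3:2])[N:1](N)N`.

A class means here the same pattern of bonds that form, break or change their order, between the same elements; its members are steps of two public data sets, computed anew.

Which bonds change between the labelled atoms? N1-C3 forms, which joins the two molecules through the carbon of the amide. C2-N1 breaks, and C2-O8 forms: the methyl group passes from N1 to O8. C3-O8 drops to a single bond. Two bonds form, one breaks, and one changes its order.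

Which atoms make up the ring of the saddle point? N1, C2, O8 and C3 form a ring of four atoms there, linked in that sequence.

Which groups stay as they are? The methyl group on C3 and all three amino groups stand unchanged on both sides of the arrow, and no bond to hydrogen is made or lost.

What is new in the product `C[C:3](N)([O:8][CH3:2])[N:1](N)N`? O8 and C2 now make up a methoxy group, and C3 has four single bonds, bearing that methoxy group and N1 beside its methyl and amino groups. N1 keeps its two amino groups and bears C3 in place of C2. The product is neutral and is one molecule.

Geometries from B3LYP-D3(BJ)/def2-SVP; on them electronic energies in the gas phase, barriers from the separated molecules.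

At M06-2X/def2-TZVP this step's barrier is 78.0 kcal/mol, at ωB97M-V/def2-TZVP 76.9 kcal/mol: a move by -1.1 kcal/mol.

Its class, 121 steps computed alike, has a median of -1.0 kcal/mol for that change, with eight of ten from -2.4 kcal/mol to -0.1 kcal/mol: this step lies inside that span.

A next step of this class computed alike: its barrier at M06-2X/def2-TZVP plus the class's median, give or take 1.4 kcal/mol, is what to expect at ωB97M-V/def2-TZVP: it held in eight of ten or more of these steps.

This step's own sum, 77.0 kcal/mol, misses its barrier at ωB97M-V/def2-TZVP by 0.1 kcal/mol: within the allowance; with nothing added the two barriers lie 1.1 kcal/mol apart; this step is one of the 121 steps counted.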